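How high is the barrier of this step, and how far does the number differ from one level of theory to the next?

Let us begin with the drawing: `C1CC1[C:4]([CH:9]=[CH2:1])=[CH2:3].C/[CH:2]=[CH:5]/[N+](=O)[O-]>>C[C@@H:2]1[CH2:1][CH:9]=[C:4](C2CC2)[CH2:3][C@H:5]1[N+](=O)[O-]`. In `[CH2:1]=[CH:9][C:4](=[CH2:3])C1CC1`, C4 carries the cyclopropyl ring and stands between the double bonds C4-C3 and C9-C1, with methylene ends at C3 and C1. In `C/[CH:2]=[CH:5]/[N+](=O)[O-]`, C2 carries a methyl group and C5 carries the nitro group. The new bonds C1-C2 and C3-C5 form. C1-C9, C4-C3 and C2-C5 each drop to a single bond, and C9-C4 rises to a double bond. The product is a six-membered carbon ring with the methyl group on C2, the nitro group on C5 and the cyclopropyl ring on C4.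

The step drawn here, read from left to right, is a Diels-Alder reaction.

The saddle point and the minima on both sides were optimised at B3LYP-D3(BJ)/def2-SVP in the gas phase, and every other level here is a single point on those geometries. At the saddle point the reacting atoms form a ring of six atoms, and the arrangement is exo.

Two questions are open. How high does the saddle point stand above the two molecules? And what does each other level give for that barrier and for the reaction energy?

Unless something else is named, an energy here is an electronic energy at B3LYP-D3(BJ)/def2-SVP in the gas phase and a barrier is counted from the separated molecules. Our reference is a barrier of 10.0 kcal/mol above the separated molecules, in electronic energy at B3LYP-D3(BJ)/def2-SVP in the gas phase. Beside it stands a reaction energy of -49.3 kcal/mol between the separate, relaxed molecules of the two sides, in electronic energy at B3LYP-D3(BJ)/def2-SVP in the gas phase.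

Now the other levels, one functional after another, and one basis set after another. We take B3LYP/def2-SVP to begin with. The calculation arrives at a barrier of 20.5 kcal/mol above the separated molecules, in electronic energy at B3LYP/def2-SVP//B3LYP-D3(BJ)/def2-SVP in the gas phase. For the two sides of the reaction it has a reaction energy of -41.0 kcal/mol between the separate, relaxed molecules of the two sides, in electronic energy at B3LYP/def2-SVP//B3LYP-D3(BJ)/def2-SVP in the gas phase. In electronic energy in the gas phase, the change from B3LYP-D3(BJ)/def2-SVP to B3LYP/def2-SVP//B3LYP-D3(BJ)/def2-SVP raises the barrier, counted from the separated molecules, by 10.5 kcal/mol.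

Next comes B3LYP/6-31G(d). Here we meet a barrier of 20.0 kcal/mol above the separated molecules, in electronic energy at B3LYP/6-31G(d)//B3LYP-D3(BJ)/def2-SVP in the gas phase. The two sides are separated by a reaction energy of -40.6 kcal/mol between the separate, relaxed molecules of the two sides, in electronic energy at B3LYP/6-31G(d)//B3LYP-D3(BJ)/def2-SVP in the gas phase. In electronic energy in the gas phase, the change from B3LYP-D3(BJ)/def2-SVP to B3LYP/6-31G(d)//B3LYP-D3(BJ)/def2-SVP raises the barrier, counted from the separated molecules, by 10.0 kcal/mol.

Then we turn to B3LYP-D3(BJ)/def2-TZVP. Its single point yields a barrier of 14.1 kcal/mol above the separated molecules, in electronic energy at B3LYP-D3(BJ)/def2-TZVP//B3LYP-D3(BJ)/def2-SVP in the gas phase. Alongside that stands a reaction energy of -41.1 kcal/mol between the separate, relaxed molecules of the two sides, in electronic energy at B3LYP-D3(BJ)/def2-TZVP//B3LYP-D3(BJ)/def2-SVP in the gas phase. In electronic energy in the gas phase, the change from B3LYP-D3(BJ)/def2-SVP to B3LYP-D3(BJ)/def2-TZVP//B3LYP-D3(BJ)/def2-SVP raises the barrier, counted from the separated molecules, by 4.1 kcal/mol.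

What about M06-2X/6-31G(d)? There the calculation has a barrier of 12.1 kcal/mol above the separated molecules, in electronic energy at M06-2X/6-31G(d)//B3LYP-D3(BJ)/def2-SVP in the gas phase. The product side comes with a reaction energy of -54.9 kcal/mol between the separate, relaxed molecules of the two sides, in electronic energy at M06-2X/6-31G(d)//B3LYP-D3(BJ)/def2-SVP in the gas phase. In electronic energy in the gas phase, the change from B3LYP-D3(BJ)/def2-SVP to M06-2X/6-31G(d)//B3LYP-D3(BJ)/def2-SVP raises the barrier, counted from the separated molecules, by 2.1 kcal/mol.

The final level is ωB97X-D/def2-TZVP. Its single point yields a barrier of 18.1 kcal/mol above the separated molecules, in electronic energy at ωB97X-D/def2-TZVP//B3LYP-D3(BJ)/def2-SVP in the gas phase. With it goes a reaction energy of -49.5 kcal/mol between the separate, relaxed molecules of the two sides, in electronic energy at ωB97X-D/def2-TZVP//B3LYP-D3(BJ)/def2-SVP in the gas phase. In electronic energy in the gas phase, the change from B3LYP-D3(BJ)/def2-SVP to ωB97X-D/def2-TZVP//B3LYP-D3(BJ)/def2-SVP raises the barrier, counted from the separated molecules, by 8.1 kcal/mol.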